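`C[c:2]1[n:4][cH:5][cH:1][n:3][n:8]1.CN(C)[CH:6]=[CH2:9]`

Two bonds have to be made, C2-C9 and C1-C6, in the reaction `C[c:2]1[n:4][cH:5][cH:1][n:3][n:8]1.CN(C)[CH:6]=[CH2:9]>>CN(C)[C@@H:6]1[C@H:1]2[CH:5]=[N:4][C@:2](C)([N:8]=[N:3]2)[CH2:9]1`: what barrier does the calculation give for this step, and what is to be allowed for on a next step of its class? As drawn, from left to right, this step is a Diels-Alder reaction of an azine with an alkene.

The azine `C[c:2]1[n:4][cH:5][cH:1][n:3][n:8]1` is a six-membered ring of three nitrogen atoms and three carbon atoms, running C2, N4, C5, C1, N3, N8 and back to C2. C2 bears the methyl group and stands between N4 and N8. C1 bears a hydrogen atom and stands between C5 and N3, and C5 bears a hydrogen atom too. N3 and N8 are bonded to each other. C2 and C1 stand opposite each other across the ring, and these two ring atoms take up the alkene. The alkene `[CH2:9]=[CH:6]N(C)C` has two carbon atoms joined by a double bond: C6 bears the dimethylamino group and a hydrogen atom, and C9 is a methylene end with two hydrogen atoms.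

Besides the two new bonds, seven other bonds change their order, and no bond breaks. C9-C6 drops to a single bond. In the ring of the azine, C2-N8, N3-C1, C2-N4 and C5-C1 each drop to a single bond, while N8-N3 and N4-C5 each rise to a double bond.

The product `CN(C)[C@H:6]1[CH2:9][C@:2]2(C)[N:4]=[CH:5][C@H:1]1[N:3]=[N:8]2` is bicyclic: C1 and C2 are its bridgeheads, linked by three bridges of two atoms each, namely C5 and N4, N3 and N8, C6 and C9. C2 now bears the methyl group, N4, N8 and C9; C1 bears its hydrogen atom, C5, N3 and C6.

Both barriers are electronic energies in the gas phase, counted from the separated molecules, on geometries from B3LYP-D3(BJ)/def2-SVP. 12.1 kcal/mol at B3LYP-D3(BJ)/def2-SVP, 16.0 kcal/mol at B3LYP-D3(BJ)/def2-TZVP: this step's barrier moves by +3.9 kcal/mol between the two. Its class, 221 steps computed alike, has a median of +4.3 kcal/mol for that change, with eight of ten from +3.6 kcal/mol to +5.5 kcal/mol: this step lies inside that span. The barrier at B3LYP-D3(BJ)/def2-SVP with the class's median added came within 1.2 kcal/mol of the barrier at B3LYP-D3(BJ)/def2-TZVP in eight of ten or more of these steps: allow for as much on a next step of the class. On this step itself 12.1 kcal/mol with the median added gives 16.4 kcal/mol, 0.4 kcal/mol from the 16.0 kcal/mol at B3LYP-D3(BJ)/def2-TZVP: within that allowance.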